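What could the forecaster see, and what not? It saw the drawn reactant `C/[CH:5]=[CH:3]/[CH2:7][O:6]/[CH:4]=[CH:2]/C1CC1` and the drawn product `C[C@H:5]([CH:3]=[CH2:7])[C@@H:2](C1CC1)[CH:4]=[O:6]`, the list of bonds that change, and the shape asked about, a boat. It saw no length, no energy and no bond order.

The drawings already say a good deal. C2-C5 forms and O6-C7 breaks. C4-O6 rises to a double bond, and so does C7-C3. C2-C4 drops to a single bond, as does C3-C5. C5 carries a methyl group and C2 carries a cyclopropyl group. The reacting atoms form a ring of six atoms at the saddle point.

How did the reasoning go from there? The forecaster reasoned that the methyl and cyclopropyl groups on the two joining carbons would stabilise whatever character develops at these ends. It expected that to bring the barrier down relative to an ether that lacks them. Against this, the forecaster argued that a boat would pay for eclipsing along the new bond and for the approach of the two substituents toward each other. The barrier should therefore lie above that of a chair, in the forecaster's view. For the geometry, the forecaster pictured a transition state with a stretched carbon-oxygen bond and a still long carbon-carbon contact, and it thought that a boat would open the carbon-carbon contact somewhat further. The forecaster judged both bonds to be roughly midway between their two ends, and it concluded that the transition state would be central.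

What has to be known first? The geometry of the saddle point, beginning with the new bond. The optimised structure has a C2-C5 distance of 2.51 Å at the transition state, against a C2-C5 distance of 1.56 Å at the product end of the path. The blind forecast of 2.30 Å for C2-C5 at the transition state came out 0.21 Å too short.

And the bond that goes? The path starts with an O6-C7 distance of 1.42 Å at the reactant end of the path, and the saddle point shows an O6-C7 distance of 2.08 Å at the transition state. On this second length, the forecast of 1.97 Å for O6-C7 came out 0.11 Å too short, which counts as a hit.

Lengths alone do not say how far each bond has changed, and for that a convention is needed: bond orders are Wiberg bond orders in the IAO basis and charges are IAO charges, at B3LYP-D3(BJ)/def2-SVP. By that count, C2-C5 has covered 27% of the way to its product bond order at the transition state, while O6-C7 has covered 67% of the way to its product bond order. Against the forecaster's guess that both bonds would be roughly midway, C2-C5 falls short of that point and O6-C7 lies beyond it. As for the two side by side, at the transition state, C2-C5 is less advanced than O6-C7. The four bonds that only shift their order can be asked about as well. The calculation finds a C4-O6 bond order of 1.47 at the transition state and a C7-C3 bond order of 1.47. Beside them stand a C2-C4 bond order of 1.44 and a C3-C5 bond order of 1.48. Where does that place the saddle point along the way? In the calculation, on average the two forming and breaking bonds stand at 47% of their change in bond order. The blind forecast that the transition state would be central holds: the transition state is central.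

How high is the climb? Before any energy, the convention: energies are given in electronic energy with zero-point energy at ωB97M-V/def2-TZVP//B3LYP-D3(BJ)/def2-SVP in the gas phase, unless something else is named, and a barrier is counted from the reactant at its lowest located minimum. What does the far side look like? The product side comes with a reaction energy in electronic energy with zero-point energy between the separate, relaxed molecules of the two sides at ωB97M-V/def2-TZVP//B3LYP-D3(BJ)/def2-SVP in the gas phase that comes to -16.0 kcal/mol. Does the answer for the climb depend on the method? On that question, with the saddle point and the minima on both sides kept as optimised at B3LYP-D3(BJ)/def2-SVP, the barrier in electronic energy with zero-point energy above the reactant at its lowest located minimum in the gas phase comes to 26.7 kcal/mol at B3LYP-D3(BJ)/def2-SVP, 30.6 kcal/mol at PBE0-D3(BJ)/def2-SVP, 34.7 kcal/mol at ωB97X-D/def2-SVP, 33.2 kcal/mol at ωB97X-D/def2-TZVP and 33.8 kcal/mol at ωB97M-V/def2-TZVP. Concerning the height itself, the blind forecast of 33.0 kcal/mol for the barrier in electronic energy with zero-point energy above the reactant at its lowest located minimum at ωB97M-V/def2-TZVP//B3LYP-D3(BJ)/def2-SVP in the gas phase came out 0.8 kcal/mol too low, which counts as a hit.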